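Read from the drawn structures, the reactant `[CH2:3]=[N+:5]([C:8](N)=O)/[C:1]([O-:9])=[CH:6]/N` gathers its reacting atoms around one positively charged nitrogen. N5 carries three carbon neighbours: the methylene carbon C3, drawn with a double bond to it; the carbonyl carbon C8 of a primary amide group; and C1, which bears the negatively charged oxygen O9. C1 is in turn drawn with a double bond to C6, a carbon that holds one hydrogen and an amino group. The two formal charges thus sit two bonds apart, on N5 and on O9, with C1 between them.

The product `C=NC(=O)C(N)C(N)=O` has no formal charges. The amide group has left nitrogen and now stands on carbon. In the labelled form, `N[C:8](=O)[N+:5](=[CH2:3])/[C:1]([O-:9])=[CH:6]/N>>N[C:8](=O)[CH:6](N)[C:1](=[O:9])[N:5]=[CH2:3]`, the changes can be followed atom by atom. C6-C8 forms. C8-N5 breaks. C6-C1 drops to a single bond, and C1-O9 rises to a double bond, so that O9 ends as a carbonyl oxygen. N5 keeps its drawn double bond to C3 and its bond to C1, and is neutral in the product. C6 ends with four single bonds: to C1, to C8, to its amino group and to its hydrogen. The amide carbon therefore passes from N5 across C1 to C6, in the same step in which the charges are cancelled.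

The saddle point of this migration and the minima on both sides of it were optimised at B3LYP-D3(BJ)/def2-SVP in the gas phase; the other levels considered enter as single points on those structures. Two questions are open for this case. How high is the barrier of the shift at each of the levels? And by how much does each number differ from that of the geometry's own level?

A convention comes before the energies: barriers are counted from the minimum at the reactant end of the path; unless something else is named they are given in electronic energy, in the gas phase, at B3LYP-D3(BJ)/def2-SVP. For the migration of C8, the barrier in electronic energy above the minimum at the reactant end of the path in the gas phase, always with the saddle point and the minima on both sides as optimised at B3LYP-D3(BJ)/def2-SVP, comes to 26.0 kcal/mol at B3LYP-D3(BJ)/def2-SVP, 26.6 kcal/mol at B3LYP/def2-SVP, 27.1 kcal/mol at M06-2X/def2-TZVP and 24.8 kcal/mol at ωB97M-V/def2-TZVP.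

The reaction energies form a separate matter. At the geometry's own level the step has a reaction energy of -23.7 kcal/mol in electronic energy between the minima at the two ends of the path at B3LYP-D3(BJ)/def2-SVP in the gas phase. With the same basis set, the next level assigns it a reaction energy of -23.1 kcal/mol in electronic energy between the minima at the two ends of the path at B3LYP/def2-SVP//B3LYP-D3(BJ)/def2-SVP in the gas phase. The third level yields a reaction energy of -30.7 kcal/mol in electronic energy between the minima at the two ends of the path at M06-2X/def2-TZVP//B3LYP-D3(BJ)/def2-SVP in the gas phase. The fourth returns a reaction energy of -36.3 kcal/mol in electronic energy between the minima at the two ends of the path at ωB97M-V/def2-TZVP//B3LYP-D3(BJ)/def2-SVP in the gas phase.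

There remain the shifts of the barrier against the geometry's own level, for the two levels where they have been evaluated. As computed, going from B3LYP-D3(BJ)/def2-SVP to B3LYP/def2-SVP//B3LYP-D3(BJ)/def2-SVP, in electronic energy in the gas phase, moves the barrier, counted from the minimum at the reactant end of the path, by 0.6 kcal/mol, which counts as about the same. For the other, going from B3LYP-D3(BJ)/def2-SVP to ωB97M-V/def2-TZVP//B3LYP-D3(BJ)/def2-SVP, in electronic energy in the gas phase, lowers the barrier, counted from the minimum at the reactant end of the path, by 1.3 kcal/mol.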